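Which groups sit at the reacting atoms? The reaction as drawn is `[CH3:6][OH:8].c1ccc(/[N:5]=[CH:9]/c2ccco2)cc1>>[CH2:6]=[O:8].c1ccc([NH:5][CH2:9]c2ccco2)cc1`. As drawn, from left to right, this step is an uncatalysed transfer of two hydrogens from an alcohol to an imine.

The alcohol is methanol: C6 carries three hydrogens, H6 among them, and O8 carries H8. The imine has its double bond between N5 and C9. A phenyl ring stands on N5. C9 carries one hydrogen and a furan ring, and its link to that ring runs through the ring carbon next to the ring oxygen.

Which hydrogens change partners, and where do they end? H6 leaves C6 and passes to C9: H6-C6 breaks and H6-C9 forms. H8 leaves O8 and passes to N5: O8-H8 breaks and H8-N5 forms.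

What becomes of the bonds between the heavy atoms that gave up and took up these hydrogens? C6-O8 rises to a double bond, and the methanol ends as formaldehyde. C9-N5 drops to a single bond, and the imine ends as an amine.

What do the reacting atoms carry in the products? N5 bears the phenyl ring, the former H8 and C9. C9 is a methylene carbon between N5 and the furan ring, with the former H6 as its second hydrogen. C6 has two hydrogens and O8 has none.

The structures are the gas-phase ones throughout, and a solvent model is laid on them in single-point calculations; the level is B3LYP-D3(BJ)/def2-SVP throughout, and the kind of energy is electronic; the zero of every barrier is the separated molecules. From the gas phase to a conductor-like polarizable continuum model of toluene this step's barrier goes from 20.1 kcal/mol to 21.2 kcal/mol: a change of +1.1 kcal/mol. Across the 167 steps counted in this class, eight of ten shifts lie from +0.4 kcal/mol to +1.1 kcal/mol, around a median of +0.8 kcal/mol; this step belongs to those counted and lies at the upper edge of that span. With a further step of the class in view, its barrier in the gas phase plus 0.8 kcal/mol stands for the one in the conductor-like model of toluene, in most cases within 0.4 kcal/mol, the farthest that the span runs from its median; the margin is as wide as the shift scatters in the class and says nothing of a model's accuracy. This step's barrier by the rule is 20.1 kcal/mol plus 0.8 kcal/mol, which is 20.9 kcal/mol, beside 21.2 kcal/mol computed in the conductor-like model of toluene; the gap, 0.3 kcal/mol, lies inside the margin; the barrier in the gas phase, left as it is, lies 1.1 kcal/mol from the value computed in the conductor-like model of toluene.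

How often such an estimate holds was counted on some computed cases of the class; for further cases it may hold less often.

On the same geometries the more reliable ωB97M-V/def2-TZVP gives this step a gas-phase barrier of 30.4 kcal/mol.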